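`C=CC[N+:2](=[CH2:8])[O-:1].C[C:4]#[CH:3]>>C=CC[N:2]1[CH2:8][CH:3]=[C:4](C)[O:1]1`

`C=CC[N+:2](=[CH2:8])[O-:1].c1ccc([C:4]#[CH:3])nc1>>C=CC[N:2]1[CH2:8][CH:3]=[C:4](c2ccccn2)[O:1]1`

As drawn, from left to right, either reaction is a 1,3-dipolar cycloaddition of a nitrone to an alkyne.

The single change between the two structures is the group on C4, one of the atoms that gains a new bond: the methyl member carries a methyl group there, and the 2-pyridyl member carries a 2-pyridyl group, a six-membered ring with one nitrogen, joined to C4 through the ring carbon next to that nitrogen. The nitrone is the same molecule in both reactions. N2 bears a positive formal charge, O1 a negative one, and C8 is a methylene end doubly bonded to N2. An allyl group also sits on N2; its terminal carbon-carbon double bond lies outside the reacting atoms and stands unchanged in the products. The alkyne is propyne in the methyl member and an ethynylpyridine in the 2-pyridyl member; in each, C3 is the terminal carbon with its hydrogen and C4 the internal carbon. Two new bonds form, C8-C3 and O1-C4. C8-N2 drops to a single bond, and C3-C4, triple in the alkyne, is a double bond in the product. Each product is a neutral five-membered ring of O1, N2, C8, C3 and C4.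

Two barriers that lie 1.0 kcal/mol or less apart count as too close to call; the level and the medium stay the same throughout: B3LYP-D3(BJ)/def2-SVP, in the gas phase; the zero of both barriers is the separated molecules; both kinds of energy rest on the geometries computed at B3LYP-D3(BJ)/def2-SVP, and the harmonic frequencies are computed there too; 298.15 K and 1 atm, ideal gas, are the conditions of the free energies; the free energy, unlike the electronic energy, counts that two separate molecules give up free motion to reach one saddle point.

The methyl member's barrier stands at 7.7 kcal/mol and the 2-pyridyl member's at 3.6 kcal/mol in electronic energy, a gap of 4.1 kcal/mol with the 2-pyridyl member as the lower.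

In free energy, the methyl member has a barrier of 20.2 kcal/mol and the 2-pyridyl member one of 17.4 kcal/mol: the two lie 2.8 kcal/mol apart, and the 2-pyridyl member has the lower barrier.

The barriers move by +12.5 kcal/mol for the methyl member and by +13.8 kcal/mol for the 2-pyridyl member between electronic energy and free energy: the gap (the 2-pyridyl member's barrier less the methyl member's) goes from -4.1 kcal/mol to -2.8 kcal/mol and so moves by 1.3 kcal/mol.

Among 264 counted pairs that 272 reactions of the class form, the median size of a barrier's move is 13.4 kcal/mol, that of a gap's move 0.5 kcal/mol; 0.9 kcal/mol or less is the move of eight gaps in ten; where the gap is called in electronic energy, in 181 pairs, the order holds in free energy in 162, turns in none and is too close to call in 19; this pair is among those counted.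

Where a further pair of the class comes in, the gap in free energy is estimated as the gap in electronic energy, plus or minus 0.9 kcal/mol in eight cases of ten; a single barrier is another matter: its median move, 13.4 kcal/mol, is at least twice the gap's, 0.5 kcal/mol; these numbers are on the change of the kind of energy alone, not on how true the harmonic treatment is.

With 1.3 kcal/mol, the move of this pair's gap lies beyond the allowance of 0.9 kcal/mol; the pair's order holds: the 2-pyridyl member has the lower barrier in electronic energy and in free energy.

How often such an estimate holds was counted on some computed cases of the class; for further cases it may hold less often.

Outside that comparison, on the same geometries, the more reliable ωB97M-V/def2-TZVP gives electronic barriers of 12.3 kcal/mol for the methyl member and 10.8 kcal/mol for the 2-pyridyl member. In free energy, by the same corrections as above, they become 24.8 kcal/mol for the methyl member and 24.6 kcal/mol for the 2-pyridyl member, so there the two barriers are too close to rank.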